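`CC(=O)[C:6]#[N+:7][S-:2].CC[C:8](C1CC1)=[O:5]`

Two bonds have to be made, C6-C8 and S2-O5, and none has to be broken, in the reaction `CC(=O)[C:6]#[N+:7][S-:2].CC[C:8](C1CC1)=[O:5]>>CC[C@@:8]1(C2CC2)[C:6](C(C)=O)=[N:7][S:2][O:5]1`. As drawn, from left to right, this step is a 1,3-dipolar cycloaddition of a nitrile sulfide to a carbonyl group. This way round is one of two ways in which these two partners could add; calculation alone does not settle which way such partners take in an experiment. In the nitrile sulfide `CC(=O)[C:6]#[N+:7][S-:2]`, C6 carries an acetyl group and is triple-bonded to N7. N7 bears a formal positive charge and is bonded to the terminal atom S2, which bears a formal negative charge. The ketone `CC[C:8](=[O:5])C1CC1` has its carbonyl carbon C8 double-bonded to O5, and C8 carries an ethyl group and a cyclopropyl group. The carbon end of the nitrile sulfide, C6, meets the carbonyl carbon C8, and its sulfur end, S2, meets the carbonyl oxygen O5. C6-N7 drops to a double bond, and C8-O5 drops to a single bond. The product `CC[C@:8]1(C2CC2)[O:5][S:2][N:7]=[C:6]1C(C)=O` holds a new five-membered ring of C8, C6, N7, S2 and O5, in which C8 is a stereocentre with the ethyl and cyclopropyl groups and C6 bears the acetyl group. Barriers from the separated molecules, in electronic energy, in the gas phase, on geometries optimised at B3LYP-D3(BJ)/def2-SVP. Between B3LYP-D3(BJ)/def2-SVP and ωB97M-V/def2-TZVP this step's barrier moves by +4.2 kcal/mol: from 15.5 kcal/mol to 19.7 kcal/mol. The moves of 52 steps computed alike in its class have the median +3.0 kcal/mol; eight of ten moves range from +2.0 kcal/mol to +4.0 kcal/mol: this step lies over the upper end of that span. The barrier at ωB97M-V/def2-TZVP of a next step computed alike is estimated by its barrier at B3LYP-D3(BJ)/def2-SVP with the class's median added, give or take 1.0 kcal/mol: eight of ten or more of the steps counted came within the allowance. Before anything is added, this step's two barriers stand 4.2 kcal/mol apart; once the median is added the distance is 1.2 kcal/mol (the sum: 18.5 kcal/mol): outside the allowance. This step is not among the 52 steps counted.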